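`CC[C:5](/[CH:3]=[N:7]/c1cccc(C#N)c1)=[N+:2]=[N-:9]`

Note to self: start with the groups at the reacting atoms. C5, the diazo carbon, carries an ethyl group; C3, bonded to it, carries one hydrogen; N7, the imine nitrogen, carries a phenyl ring with a cyano group meta to N7. Drawn out, the reaction is `CC[C:5](/[CH:3]=[N:7]/c1cccc(C#N)c1)=[N+:2]=[N-:9]>>CC[c:5]1[cH:3][n:7](-c2cccc(C#N)c2)[n:9][n:2]1`. As drawn, from left to right, this step is a ring closure of an alpha-diazoimine to a 1,2,3-triazole. The left side is one open-chain molecule with two units joined by the single bond C3-C5: a diazo group running from C5 through the central nitrogen N2 to the terminal nitrogen N9, and an imine with its double bond between C3 and N7. N2 carries a formal positive charge and N9 a formal negative one. The right side is also one molecule, a triazole with no formal charges anywhere, and its ring has five atoms. Three nitrogens stand in a row in that ring, N7, N9 and N2, and C5 and C3 complete it. The one new bond is N7-N9, joining the imine nitrogen to the end of the diazo group and closing the ring. N9 starts with one neighbour and ends with two; N7 starts with two and ends with three. In a Kekulé drawing of the product, N7-C3 and C5-N2 drop to single bonds and C3-C5 rises to a double bond. No atom leaves, and no bond between two atoms is gone outright. Both reaction energies are taken between the minima at the two ends of the path, the reactant side's energy being taken off the product side's; in this class one molecule becomes another; energies, geometries and harmonic frequencies alike come from B3LYP-D3(BJ)/def2-SVP, gas phase; free energies are for ideal gases at 298.15 K, each species at 1 atm; the entropy term of a correction is minus that temperature times the change of entropy, so a loss of entropy gives it a plus sign. For this step the calculation gives a reaction energy of -18.9 kcal/mol in electronic energy and of -15.5 kcal/mol in free energy: its correction is +3.4 kcal/mol. The correction splits into +1.2 kcal/mol from zero-point energy and thermal enthalpy and +2.2 kcal/mol from the entropy term. Taking every class together, over 676 computed steps in which one molecule becomes another, none larger than 25 non-hydrogen atoms, the corrections centre on a median of +0.7 kcal/mol, with four in five between -1.7 kcal/mol and +3.7 kcal/mol; without a class to go by, the rule by the count of molecules gives the estimate: the electronic reaction energy itself, with a margin of 3.7 kcal/mol. For the 39 steps counted in this class alone the correction has a median of +3.4 kcal/mol and spans +2.9 kcal/mol to +3.9 kcal/mol in four cases of five; this step's own correction lies inside that range. To estimate the reaction energy in free energy of a further step of this class, add 3.4 kcal/mol to its electronic reaction energy and allow a margin of 0.5 kcal/mol, which is that range's greatest distance from the median and holds at least four in five of the counted corrections; neither margin says how accurate a reaction energy is at this level: each measures the spread of the correction. On this step the rule by the count of molecules adds nothing: -18.9 kcal/mol against -15.5 kcal/mol computed, 3.4 kcal/mol apart, inside the count's margin of 3.7 kcal/mol. The class's rule on this step: -18.9 kcal/mol plus 3.4 kcal/mol gives -15.5 kcal/mol, which is the computed value to the tenth; on this step the class's rule is the closer of the two.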